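Start with what the forecaster had in hand, and what it lacked. It had the drawn structures, the list of bonds that change, and the method. It had no energy, no length and no bond order from the calculation. You are in the same position for the next few minutes, so look at the reactant with me: `C[N:1](N)[C:5](=O)[C:4](C)(C)[C:3]#N`.

What is bonded to what? N1 carries a methyl group and an amino group and is tied to the carbonyl carbon C5. C5 is tied to C4, which bears two methyl groups and the cyano carbon C3. The products are `C[C:4](C)=[C:5]=O` and `C[N:1](N)[C:3]#N`. Read the change off the drawings. N1-C3 forms. C4-C3 breaks. N1-C5 breaks. C4-C5 rises to a double bond. The four reacting atoms N1, C5, C4 and C3 close a ring of four at the transition state.

How did the forecaster get from there to a barrier? The forecaster reasoned that a ring of only four atoms would leave the orbitals poorly aligned with the breaking bonds, and it reasoned that such a trade of one bond for another should be costly. It thought that the substituents on the nitrogen atom would make it a good nucleophile toward the cyano carbon. The forecaster argued that the two methyl groups on the quaternary carbon would steady the growing ketene end. It concluded that these helps should temper the cost, and it reasoned that losing a carbon-carbon bond and an amide carbon-nitrogen bond at once would still keep the barrier high.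

And the geometry? The forecaster pictured the carbon-carbon bond as well stretched at the saddle point, since it thought that this cleavage would trail the migration of nitrogen. It expected the amide carbon-nitrogen bond to be somewhat less extended. The forecaster assumed that the bonds would be about midway between made and broken, and it inferred that the transition state should be central.

Now turn to the optimised structures, and take the bonds one at a time. The cyano carbon sets out with C4-C3 measuring 1.47 Å at the reactant end of the path. At the saddle point you find C4-C3 measuring 2.04 Å at the transition state. On that distance, the forecast of 2.05 Å for C4-C3 came out 0.01 Å too long, which counts as a hit.

What about the amide bond? The starting minimum has N1-C5 measuring 1.37 Å at the reactant end of the path, and the top of the path has N1-C5 measuring 1.68 Å at the transition state. The forecast of 1.95 Å for N1-C5 came out 0.27 Å too long.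

The new bond completes the ring, with N1-C3 measuring 1.48 Å; its destination is N1-C3 measuring 1.34 Å at the product end of the path.

How high does all this lie? A convention is needed before any energy: unless something else is named, an energy here is an electronic energy at B3LYP-D3(BJ)/def2-SVP in the gas phase, and a barrier is counted from the minimum at the reactant end of the path. Two other functionals were applied to the same geometries, and you get a barrier of 85.5 kcal/mol in electronic energy above the minimum at the reactant end of the path at M06-2X/def2-TZVP//B3LYP-D3(BJ)/def2-SVP in the gas phase, beside a barrier of 85.0 kcal/mol in electronic energy above the minimum at the reactant end of the path at ωB97M-V/def2-TZVP//B3LYP-D3(BJ)/def2-SVP in the gas phase. The climb at the level of the geometries comes out as a barrier of 80.9 kcal/mol in electronic energy above the minimum at the reactant end of the path at B3LYP-D3(BJ)/def2-SVP in the gas phase. For this height, the blind forecast of 48.0 kcal/mol for the barrier in electronic energy above the minimum at the reactant end of the path at B3LYP-D3(BJ)/def2-SVP in the gas phase came out 32.9 kcal/mol too low.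

The other side of the hill is described by a reaction energy in electronic energy between the minima at the two ends of the path at B3LYP-D3(BJ)/def2-SVP in the gas phase that comes to 38.7 kcal/mol. As to the course of the path, the path has a single stage.

How far have the bonds come at the top? One more convention: by bond order is meant the Wiberg bond order in the IAO basis, by charge the IAO charge. In that measure N1-C3 stands at 72% of its change in bond order at the transition state, and C4-C3 stands at 65% of its change in bond order. For the amide bond, N1-C5 stands at 48% of its change in bond order. On average the three forming and breaking bonds stand at 62% of their change in bond order. Where on the path does that place the saddle point? The blind forecast that the transition state would be central does not hold: the saddle point is late.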